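What happens to the bonds when this furyl vinyl ketone meets this dihydrofuran, and how far does its barrier depend on the kind of calculation?

Start with what sits at the reacting atoms in the labelled reaction: `c1coc([C:1]([CH:7]=[CH2:9])=[O:4])c1.C1C[CH:5]=[CH:6]O1>>c1coc([C:1]2=[CH:7][CH2:9][C@@H:5]3CCO[C@@H:6]3[O:4]2)c1`. The step drawn here, read from left to right, is a hetero-Diels-Alder reaction of a heterodiene with an alkene.

The heterodiene is `[CH2:9]=[CH:7][C:1](=[O:4])c1ccco1`, a chain of four atoms, O4, C1, C7 and C9, with a double bond at each end and the single bond C7-C1 in the middle. The carbonyl carbon C1 carries a furan ring, attached through the ring carbon next to the furan oxygen. C7 bears one hydrogen, and the terminal carbon C9 is a methylene end with two hydrogens.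

The alkene is `[CH:5]1=[CH:6]OCC1`, a five-membered ring holding one oxygen, two methylene groups and the double bond C5-C6. C6 is bonded directly to the ring oxygen. C5 is bonded to a ring methylene group. Each of the two carries one hydrogen.

Now the changes. Two bonds form: C9-C5 joins the terminal carbon of the heterodiene to the alkene carbon bearing the methylene group, and O4-C6 joins the carbonyl oxygen to the alkene carbon bearing the ring oxygen. C5-C6 drops to a single bond. C1-O4 drops to a single bond, and C9-C7 drops to a single bond. C7-C1 rises to a double bond. No bond of the furan ring changes.

The product `[CH:7]1=[C:1](c2ccco2)[O:4][C@H:6]2OCC[C@H:5]2[CH2:9]1` has a new ring of six atoms, fused along C5-C6 to the five-membered ring of the alkene partner. C6 now bears two oxygens, O4 and the oxygen of that five-membered ring, along with its hydrogen.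

On geometries from B3LYP-D3(BJ)/def2-SVP throughout: electronic energies in the gas phase, with barriers from the separated molecules. This step's barrier reads 18.7 kcal/mol at B3LYP/def2-SVP and 10.4 kcal/mol at B3LYP-D3(BJ)/def2-SVP, a move by -8.3 kcal/mol. Its class, 153 steps computed alike, has a median of -7.4 kcal/mol for that change, with eight of ten from -8.5 kcal/mol to -6.5 kcal/mol: this step lies inside that span. A next step of this class computed alike: its barrier at B3LYP/def2-SVP plus the class's median, give or take 1.1 kcal/mol, is what to expect at B3LYP-D3(BJ)/def2-SVP: it held in eight of ten or more of these steps. This step's own sum, 11.3 kcal/mol, misses its barrier at B3LYP-D3(BJ)/def2-SVP by 0.9 kcal/mol: within the allowance; without the median added the miss is 8.3 kcal/mol; this step is itself among the 153 steps counted.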